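`CC(=O)O[C@H:1]1[C:4](=O)[C:2](C)=[C:7]1C`

Start with the drawing and trust nothing beyond it. In the four-membered ring on the left, C1 carries one hydrogen and the ester group, bound through its oxygen. C4, next to it, is the carbonyl carbon, and C2 and C7 each bear a methyl group, with C7 joined to C1 and C2 joined to C4. The step as drawn is `CC(=O)O[C@H:1]1[C:4](=O)[C:2](C)=[C:7]1C>>CC(=O)O/[CH:1]=[C:7](\C)[C:2](C)=[C:4]=O`. As drawn, from left to right, this step is an electrocyclic ring opening of a cyclobutenone to a vinylketene. Read from the two structures, C4-C1 breaks, C4-C2 rises to a double bond, C7-C1 rises to a double bond, and C2-C7 drops to a single bond.

What should a reader of these structures make of that? The forecaster reasoned that one concerted pericyclic event should carry these changes, with a single transition state and no intermediate. It argued that the ester oxygen on C1 should rotate outward and lower the barrier. The forecaster thought that the two methyl groups should add a further push. It judged that an acyl oxygen should donate less than a simple alkoxy group, and that the lowering should stay moderate. The forecaster expected the breaking bond to be stretched but not gone at the transition state, and it judged that this point should sit roughly midway.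

Claims like these need testing along the path. From here on, energies are given in electronic energy at B3LYP-D3(BJ)/def2-SVP in the gas phase, unless something else is named, and a barrier is counted from the minimum at the reactant end of the path. Likewise, bond orders are Wiberg bond orders in the IAO basis.

Where does C4-C1 stand on the way up from the ring? At 23% of the stretch of the path in which the bonds change the electronic energy at B3LYP-D3(BJ)/def2-SVP in the gas phase is 13.9 kcal/mol above the minimum at the reactant end of the path, with C4-C1 at 1.73 Å (bond order 0.78). And where does the transition state lie? The transition state comes at 59% of the stretch of the path in which the bonds change. How far along is C4-C1 at its mid-change? C4-C1 reaches half of its change at 54% of that stretch. The blind forecast that the transition state would be central holds: judged by how far the bond changes have come, the transition state is central.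

How high is the climb that stretches C4-C1 this far? The calculation gives a 24.4 kcal/mol barrier in electronic energy above the minimum at the reactant end of the path at B3LYP-D3(BJ)/def2-SVP in the gas phase. Beside it stands a 28.3 kcal/mol barrier in electronic energy above the minimum at the reactant end of the path at ωB97M-V/def2-TZVP//B3LYP-D3(BJ)/def2-SVP in the gas phase. On the height, the blind forecast of 25.0 kcal/mol for the barrier in electronic energy above the minimum at the reactant end of the path at B3LYP-D3(BJ)/def2-SVP in the gas phase came out 0.6 kcal/mol too high, which counts as a hit.

What remains of C4-C1 past the summit? At 96% of the stretch of the path in which the bonds change the electronic energy at B3LYP-D3(BJ)/def2-SVP in the gas phase is 14.4 kcal/mol above the minimum at the reactant end of the path, with C4-C1 at 2.50 Å (bond order 0.09). The point at 96% of that stretch is not the path's end: its energy stands 10.7 kcal/mol above the minimum at the product end of the path. Computed, the step has a 3.7 kcal/mol reaction energy in electronic energy between the minima at the two ends of the path at B3LYP-D3(BJ)/def2-SVP in the gas phase. Does an intermediate interrupt any of this? The blind forecast that the path would run in one stage holds: the path has a single stage.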